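The forecaster could see the drawn structures, the list of bonds that change, and nothing numerical. The reactants are the imine `[H]/[N:2]=[C:7](/C)C(C)C` and the hydrazine `[NH2:4][NH2:6]`. The products are the amine `CC(C)[CH:7](C)[NH2:2]` and the diazene `[H]/[N:4]=[N:6]/[H]`. Anyone can read the bookkeeping off these drawings. C7-H6 forms and N2-H4 forms. N6-H6 breaks and N4-H4 breaks. C7-N2 drops to a single bond, and N6-N4 rises to a double bond. The six reacting atoms make up a ring at the saddle point. C7 carries a methyl group and an isopropyl group. What the forecaster could not see was any energy, any length or any bond order.

From that much, the forecaster reasoned that making the diazene out of the hydrazine would cost more than saturating the imine gives back. It therefore expected the products to lie above the reactants in energy. The forecaster argued that such a step should have a transition state that looks like the product side. Both hydrogens were expected to sit close to the atoms that receive them. The forecaster judged the handing of H6 to C7 to be the harder of the two transfers, and it thought that this transfer would decide the height of the barrier. The two alkyl groups on C7 were expected to make that carbon a poorer place to receive H6, which should push the barrier up. The attraction between the two partners was expected to take some of that back. For the way back, the forecaster assumed a barrier of small to middling size. It expected the forward barrier to be that amount with the reaction energy on top. For the two bonds to H6, the forecaster pictured N6-H6 as clearly stretched. It expected C7-H6 to be closer to its final length than N6-H6 to its initial one.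

The RGD1 data set reports no path followed from this saddle point at a DFT level; it assigned the saddle point to this reaction with a trained classifier. The saddle point and the energies are the set's: electronic energies at B3LYP-D3/TZVP in the gas phase, each side as the set optimised it, each molecule on its own. Ours, at B3LYP-D3(BJ)/def2-SVP on the set's geometries, are the bond orders (Wiberg, IAO basis) and the IAO charges.

Geometry comes ahead of the energies here, and H6 is the place to look. The optimised saddle point has C7-H6 at 1.50 Å at the transition state. On that distance, the forecast of 1.32 Å for C7-H6 was 0.18 Å too short. The bond that H6 gives up is the partner question, and the same structure shows N6-H6 at 1.19 Å. The forecast of 1.38 Å for N6-H6 was 0.19 Å too long. The other hydrogen, H4, sits between N4 and N2, where the structure has N4-H4 at 1.51 Å and N2-H4 at 1.13 Å.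

Bond orders put the same four bonds on a common scale. For the pair at H6, C7-H6 has made 33% of its change in bond order, and N6-H6 has made 35% of its change in bond order. For the pair at H4, N2-H4 has made 69% of its change in bond order, and N4-H4 has made 70% of its change in bond order. Set against each other, at the transition state, C7-H6 is less advanced than N2-H4, and N4-H4 is further along than N6-H6 at the transition state. The two bonds of the ring that only change their order appear as N6-N4 with a bond order of 1.34 at the transition state and C7-N2 with a bond order of 1.30. Over the whole set, on average the four forming and breaking bonds stand at 52% of their change in bond order. As for the look of the transition state, the blind forecast that the transition state would be late does not hold: the saddle point is central.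

Now the energies. Between the two sides the calculation finds a reaction energy that comes to 13.3 kcal/mol. For the back reaction there is a reverse barrier above the separate products that comes to 18.3 kcal/mol. In the forward direction the saddle point stands for a 31.6 kcal/mol barrier above the separate reactants. Against that figure, the blind forecast of 29.0 kcal/mol for the barrier was 2.6 kcal/mol too low.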